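Start with the two partners as drawn. In `CC[CH:2]=[N+:6]=[N-:7]` the carbon C2 carries an ethyl group and a hydrogen and is double-bonded to N6, which bears a formal positive charge; the end nitrogen N7 bears the formal negative charge. In `CS[CH:5]=[CH2:3]` the alkene carbon C5 carries a methylthio group, while C3 is a plain methylene end. The product `CC[C@@H:2]1[N:6]=[N:7][C@@H:5](SC)[CH2:3]1` is a five-membered ring in which the ethyl group and the methylthio group sit on the two carbons flanking the nitrogen-nitrogen double bond, with the methylene carbon between them.

Reading the two sides against each other, two bonds form: C2-C3 is a new bond, and N7-C5 is a new bond. C2-N6 drops to a single bond, and C3-C5 drops to a single bond. So the methylene end of the alkene goes to the ethyl-bearing carbon, and the sulfur-bearing carbon goes to the end nitrogen. At the saddle point the reacting atoms form a ring of five atoms.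

The saddle point and the minima on both sides were optimised at B3LYP-D3(BJ)/def2-SVP in the gas phase; every other level here is a single point on those structures. How high is the barrier at the geometry's own level, and how does the number differ when these same structures are handed to the other levels?

A word on bookkeeping: energies are given in electronic energy at B3LYP-D3(BJ)/def2-SVP in the gas phase, unless something else is named, and a barrier is counted from the separated molecules. For the approach of the two partners the calculation finds an 8.9 kcal/mol barrier in electronic energy above the separated molecules at B3LYP-D3(BJ)/def2-SVP in the gas phase. Ring closure comes with a reaction energy in electronic energy between the separate, relaxed molecules of the two sides at B3LYP-D3(BJ)/def2-SVP in the gas phase that comes to -36.5 kcal/mol.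

Now the other levels, one name after another. The next one assigns this saddle point a 10.1 kcal/mol barrier in electronic energy above the separated molecules at M06-2X/6-31G(d)//B3LYP-D3(BJ)/def2-SVP in the gas phase. As for the difference, set against B3LYP-D3(BJ)/def2-SVP, M06-2X/6-31G(d)//B3LYP-D3(BJ)/def2-SVP raises the barrier, counted from the separated molecules, by 1.2 kcal/mol, both in electronic energy in the gas phase. For the product side it returns a reaction energy in electronic energy between the separate, relaxed molecules of the two sides at M06-2X/6-31G(d)//B3LYP-D3(BJ)/def2-SVP in the gas phase that comes to -46.1 kcal/mol.

Three further levels remain, taken by basis set. With the geometry's own basis set the result is a 12.3 kcal/mol barrier in electronic energy above the separated molecules at ωB97X-D/def2-SVP//B3LYP-D3(BJ)/def2-SVP in the gas phase. Set against B3LYP-D3(BJ)/def2-SVP, ωB97X-D/def2-SVP//B3LYP-D3(BJ)/def2-SVP raises the barrier, counted from the separated molecules, by 3.3 kcal/mol, both in electronic energy in the gas phase. The following level yields a 12.5 kcal/mol barrier in electronic energy above the separated molecules at ωB97X-D/6-311+G(d,p)//B3LYP-D3(BJ)/def2-SVP in the gas phase. Set against B3LYP-D3(BJ)/def2-SVP, ωB97X-D/6-311+G(d,p)//B3LYP-D3(BJ)/def2-SVP raises the barrier, counted from the separated molecules, by 3.6 kcal/mol, both in electronic energy in the gas phase. The remaining level has a 14.7 kcal/mol barrier in electronic energy above the separated molecules at ωB97X-D/def2-TZVP//B3LYP-D3(BJ)/def2-SVP in the gas phase. Set against B3LYP-D3(BJ)/def2-SVP, ωB97X-D/def2-TZVP//B3LYP-D3(BJ)/def2-SVP raises the barrier, counted from the separated molecules, by 5.7 kcal/mol, both in electronic energy in the gas phase.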